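In the reaction as drawn, `Clc1cccc(-[n:6]2[n:5][n:2][c:8](-c3ccccc3)[n:4]2)c1>>Clc1cccc([N-:6][N+:4]#[C:8]c2ccccc2)c1.[N:5]#[N:2]`, a phenyl group sits on C8 and a chlorinated phenyl group sits on N6, with the chlorine meta to N6.

As drawn, from left to right, this step is a loss of dinitrogen from a 2-substituted tetrazole to a nitrile imine.

The left side is a single molecule, `Clc1cccc(-[n:6]2[n:5][n:2][c:8](-c3ccccc3)[n:4]2)c1`. Its core is a five-membered ring of four nitrogens and one carbon, and the drawing puts no formal charge on it. The right side holds two molecules. One is `Clc1cccc([N-:6][N+:4]#[C:8]c2ccccc2)c1`, an open chain with an aryl group at each end. It has a formal negative charge on N6 and a formal positive charge on N4, and these cancel to a neutral molecule. The other is `[N:5]#[N:2]`, dinitrogen, made up of N5 and N2.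

Two ring bonds break: C8-N2 and N6-N5. The first has the phenyl-bearing carbon at one end, and the second has the aryl-bearing nitrogen at one end. N5 and N2 are neighbours in the ring, and they leave as one molecule. On the left, N2 is bonded to C8 and N5 is bonded to N6; on the right, each of these two nitrogens has only the other as a partner. No bond forms between atoms that were apart on the left side. The product side draws C8-N4 as a triple bond, with the positive charge on N4, and it draws N5-N2 as a triple bond as well.

The geometries, the harmonic frequencies and the energies all come from one level, B3LYP-D3(BJ)/def2-SVP in the gas phase; throughout this class one molecule becomes two; for both reaction energies the reactant side's energy is taken off the product side's: a difference between the separate, relaxed molecules of the two sides; 298.15 K, every species an ideal gas at 1 atm. For this step the calculation gives a reaction energy of 20.1 kcal/mol in electronic energy and of 3.2 kcal/mol in free energy: its correction is -16.9 kcal/mol. The entropy term alone comes to -13.7 kcal/mol: two molecules move and turn freely where one did, and what was vibration is now free motion; the rest of the correction, -3.2 kcal/mol, is zero-point energy and thermal enthalpy. Over 8,144 computed steps of every class in which one molecule becomes two (up to 24 non-hydrogen atoms), the corrections centre on a median of -15.1 kcal/mol, with four in five between -17.1 kcal/mol and -13.3 kcal/mol; without a class to go by, the estimate is the electronic reaction energy less 15.1 kcal/mol, give or take 2.0 kcal/mol. The margin is too narrow for some kinds of splitting, though, which take off about 18 kcal/mol. Narrowed to this class (274 counted steps) the median correction is -16.5 kcal/mol and four in five fall between -17.2 kcal/mol and -15.7 kcal/mol; the step told here stands inside that range. Knowing the class sharpens the estimate: take 16.5 kcal/mol off the electronic reaction energy of a further step to reach the one in free energy, margin 0.8 kcal/mol, as far as that range reaches from the median; both margins are on the correction between the two kinds of energy, neither on the level's own error. The coarser rule, worked on this step, gives 5.0 kcal/mol where the calculation has 3.2 kcal/mol: 1.8 kcal/mol apart, inside the coarser rule's margin of 2.0 kcal/mol. By the class's median, 20.1 kcal/mol less 16.5 kcal/mol, the estimate for this step is 3.6 kcal/mol: a gap of 0.4 kcal/mol to the computed 3.2 kcal/mol, inside the class's margin of 0.8 kcal/mol; here the class's rule comes nearer.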